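On the left of `CC[C@]1(C)C[C@@:9]2(C)[N:4]=[N:3][C@@H:2]1[N:7]=[N:6]2>>CC[C@]1(C)C[C:9](C)=[N:4][N:3]=[CH:2]1.[N:7]#[N:6]`, C9 carries a methyl group and a ring methylene, while C2 carries one hydrogen and a ring carbon that holds a methyl and an ethyl group. As drawn, from left to right, this step is a retro-Diels-Alder loss of dinitrogen from the bicyclic adduct of an azine and an alkene. The reactant `CC[C@]1(C)C[C@:9]2(C)[N:6]=[N:7][C@H:2]1[N:3]=[N:4]2` is a bicycle with three bridges of two atoms each between C9 and C2: N3-N4 and N6-N7, both drawn as nitrogen-nitrogen double bonds, and a carbon bridge made of the methylene and the ring carbon with the methyl and ethyl groups. C9 is bonded to N4 and N6, and C2 to N3 and N7. C9-N6 and N7-C2 break, and the N6-N7 bridge leaves as dinitrogen, `[N:7]#[N:6]`, as N6-N7 rises to a triple bond. C9-N4 and C2-N3 each rise to a double bond, and N3-N4 drops to a single bond. That leaves one six-membered ring, `CC[C@@]1(C)[CH:2]=[N:3][N:4]=[C:9](C)C1`, in which C9 now bears the methyl group, the ring methylene and N4, and C2 bears its hydrogen, the substituted ring carbon and N3. The geometries come from B3LYP-D3(BJ)/def2-SVP; the barriers, electronic energies in the gas phase, count from the reactant at its lowest located minimum. This step's barrier is 10.1 kcal/mol at B3LYP-D3(BJ)/def2-SVP and 12.9 kcal/mol at ωB97M-V/def2-TZVP: it moves by +2.8 kcal/mol. Eight of ten of the 376 steps of its class computed alike show a move between +2.8 kcal/mol and +3.8 kcal/mol, with a median of +3.3 kcal/mol: this step lies at the lower edge of that span. For a next step computed alike expect the barrier at ωB97M-V/def2-TZVP within 0.5 kcal/mol of its barrier at B3LYP-D3(BJ)/def2-SVP plus the class's median: it held in eight of ten or more of these steps. With nothing added this step's barriers at B3LYP-D3(BJ)/def2-SVP and at ωB97M-V/def2-TZVP lie 2.8 kcal/mol apart; the class's median added gives a sum of 13.4 kcal/mol, 0.5 kcal/mol away: within the allowance. This step is one of the 376 steps counted.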